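What happens, bond by bond, when these two molecules react?

Let us begin at the reactant end of the path, with only the structures in front of us, and read the whole reaction as drawn: `c1ccc([C:1]#[N+:9][CH2-:3])cc1.c1ccc([C:7]#[CH:8])nc1>>c1ccc([C:1]2=[N:9][CH2:3][CH:8]=[C:7]2c2ccccn2)cc1`. On the left stand two partners. In `c1ccc([C:1]#[N+:9][CH2-:3])cc1`, C1 carries the phenyl ring and a triple bond to N9. N9 bears the formal positive charge and is joined to C3, a methylene carbon with the formal negative charge. In `c1ccc([C:7]#[CH:8])nc1`, C7 and C8 share a triple bond. C7 carries the pyridine ring, attached through the ring carbon next to the ring nitrogen, and C8 carries a hydrogen.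

The step drawn here, read from left to right, is a 1,3-dipolar cycloaddition of a nitrile ylide to an alkyne.

Now the right-hand side. The product `[CH:8]1=[C:7](c2ccccn2)[C:1](c2ccccc2)=[N:9][CH2:3]1` contains a five-membered ring with one nitrogen in it. Go round that ring and you meet C1, N9, C3, C8 and C7 in turn. Comparing the two sides, two bonds form. C1-C7 joins the carbon bearing the phenyl ring to the carbon bearing the pyridine ring, and C3-C8 joins the methylene carbon to the carbon bearing the hydrogen. C7-C8, a triple bond on the left, is drawn as a double bond on the right, and C1-N9 likewise goes from triple to double.

With the drawing read, we can follow the path itself. One note covers every number ahead: the level is B3LYP-D3(BJ)/def2-SVP in the gas phase, the energies are given in electronic energy and a barrier is counted from the complex of the two partners, unless something else is named. Also, the bond orders are of Wiberg's kind, in the IAO basis.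

Keep your eye on two pairs of atoms, C1 with C7 and C3 with C8. 1% into the stretch of the path in which the bonds change, the electronic energy at B3LYP-D3(BJ)/def2-SVP in the gas phase stands at 7.2 kcal/mol above the complex of the two partners; C1-C7 is 2.78 Å long (bond order 0.04), C3-C8 is 2.78 Å long (0.07).

Where does the transition state lie? The transition state is reached at 25% of the stretch of the path in which the bonds change. The climb to that saddle point comes out as a 10.2 kcal/mol barrier at B3LYP-D3(BJ)/def2-SVP in the gas phase, in electronic energy, above the complex of the two partners. Right beside it stands a 13.1 kcal/mol barrier at ωB97M-V/def2-TZVP//B3LYP-D3(BJ)/def2-SVP in the gas phase, in electronic energy, above the complex of the two partners.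

Do the two new bonds change together, or one after the other? Along the path C3-C8 changes before C1-C7. C3-C8 is half changed at 42% of the stretch of the path in which the bonds change, and C1-C7 is half changed at 64% of that stretch. The path has a single stage.

Now return to the same two pairs, C1 with C7 and C3 with C8. 74% into the stretch of the path in which the bonds change, the electronic energy at B3LYP-D3(BJ)/def2-SVP in the gas phase stands at 32.1 kcal/mol below the complex of the two partners; C1-C7 is 2.04 Å long (bond order 0.65), C3-C8 is 1.66 Å long (0.92). From the point at 74% of that stretch the energy has 51.9 kcal/mol yet to fall to the minimum at the product end of the path. For the whole step, the calculation gives a -84.0 kcal/mol reaction energy at B3LYP-D3(BJ)/def2-SVP in the gas phase, in electronic energy, between the minima at the two ends of the path.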